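Let us start with what is drawn. The reactant is `NC(=O)CC=O`, and with labels it is `O=C[CH2:1][C:9](=[O:5])[NH2:6]`. C1 is a methylene carbon that sits between two carbonyl groups: on one side the formyl group, on the other the amide carbon C9. C9 carries the oxygen O5 and the nitrogen N6, and N6 bears two hydrogens, one of them H6. H1 is one of the two hydrogens on C1.

The products are `[H][H]` and `[H]/[N:6]=[C:9]1\[O:5][C@H:1]1C=O`. C1-H1 breaks and N6-H6 breaks, and H6-H1 forms, so a hydrogen molecule leaves. O5-C1 forms, and with C9 between these two atoms a ring of three atoms closes. C9-O5 drops to a single bond and N6-C9 rises to a double bond. The formyl group stays on C1 untouched. The reacting atoms H1, C1, O5, C9, N6 and H6 make up a ring of six at the transition state.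

What would one expect from the structures alone? The forecaster reasoned that the two hydrogens would have to meet across an awkward cyclic arrangement. It mistakenly took C1-H1 to be only mildly acidified by the flanking carbonyl groups, which in fact acidify it strongly, and it reasoned that the formyl group could take up only some of the negative charge building on C1. The forecaster judged that a small ring and the loss of the amide's stabilisation should make the step very costly. On the sequence, the forecaster held that C1-H1 should loosen first, and that O5 could attach only once C1 had shed its hydrogen. The step was expected to be strongly uphill, so the transition state should look like the product. The forecaster pictured hydrogen transfer and then ring closure, so the path should show two distinguishable stages.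

Before we walk the path we fix our conventions: charges are IAO charges and bond orders are Wiberg bond orders in the IAO basis. For the energies, barriers are counted from the minimum at the reactant end of the path; unless something else is named they are given in electronic energy, in the gas phase, at B3LYP-D3(BJ)/def2-SVP.

Where do the two hydrogens stand once they have found each other, and where is O5 then? The calculation gives us a point to look at: 51% into the stretch of the path in which the bonds change, the electronic energy at B3LYP-D3(BJ)/def2-SVP in the gas phase stands at 105.7 kcal/mol above the minimum at the reactant end of the path; H6-H1 is 0.80 Å long (bond order 0.78), O5-C1 is 1.97 Å long (0.54), C1-H1 is 1.94 Å long (0.11), N6-H6 is 1.76 Å long (0.11).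

On the sequence of the breaking and the ring-closing bond: the blind forecast that C1-H1 would change before O5-C1 along the path holds: along the path C1-H1 changes before O5-C1. For the nitrogen side the calculation says that along the path O5-C1 lags behind N6-H6.

Where is the top of the hill on this stretch? According to the calculation, the transition state lies at 38% of the stretch of the path in which the bonds change. There, C1-H1 and N6-H6 are about equally far along at the transition state, and at the transition state, H6-H1 is further along than O5-C1. On its position: the blind forecast that the transition state would be late holds: judged by how far the bond changes have come, the transition state is late.

Now the height. The calculation gives a 108.5 kcal/mol barrier in electronic energy above the minimum at the reactant end of the path at B3LYP-D3(BJ)/def2-SVP in the gas phase. On the same geometries, the second level gives a 115.2 kcal/mol barrier in electronic energy above the minimum at the reactant end of the path at ωB97M-V/def2-TZVP//B3LYP-D3(BJ)/def2-SVP in the gas phase. On the height: the blind forecast of 94.0 kcal/mol for the barrier in electronic energy above the minimum at the reactant end of the path at B3LYP-D3(BJ)/def2-SVP in the gas phase came out 14.5 kcal/mol too low.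

Next we look at the end of the stretch, where the hydrogen molecule is on its way out and what remains to watch is the distance from O5 to C1. The calculation shows that 97% into the stretch of the path in which the bonds change, the electronic energy at B3LYP-D3(BJ)/def2-SVP in the gas phase stands at 88.3 kcal/mol above the minimum at the reactant end of the path; H6-H1 is 0.78 Å long (bond order 0.95), O5-C1 is 1.76 Å long (0.74), C1-H1 is 2.48 Å long (0.01), N6-H6 is 2.14 Å long (0.03).

That leaves the question of how the path is divided: the blind forecast that the path would run in two stages does not hold: along the path the bonds change in one stage.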